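Through the whole step every bond stays where it is, and the start and the end are drawn alike. Compound P, `OC(c1c(=O)oc2c(c1)[cH:2][c:8]([c:7](O)c2)-[c:5]1[cH:1]ccc[c:6]1[F:4])=O`, joins a fluorine-bearing benzene ring through C5-C8 to a benzene ring fused to a pyranone, and that pyranone carries a carboxylic acid group. Compound Q, `O=S(Nc1sncn1)(c1ccc(c(C#N)c1)[O:14][c:18]1[c:17](-[c:11]2[c:9](cc(F)c[cH:15]2)[F:10])[cH:12]c(F)cc1)=O`, joins a benzene ring bearing a pair of fluorines through C17-C11 to a fluorine-bearing benzene ring, whose C18 leads through oxygen to a benzene ring with a cyano group and a sulfonamide on a five-membered thiadiazole. In each the step is the passage of two linked aromatic rings through a common plane. Each axis is a single bond between ring carbons, and each has a fluorine on one ring and an oxygen on the other among its neighbouring groups. The two differ in that oxygen, a hydroxy group in compound P and an ether link to a further aromatic ring in compound Q. The source of the energies and structures is OrbMol v2, a neural network potential. Next to the axis of compound P, C1 bears a hydrogen, C6 bears a fluorine, C2 bears a hydrogen and C7 bears a hydroxy group. At the saddle point C6 of compound P faces C2 and C1 faces C7. The twist of one ring against the other of compound P moves from about 55° through 0° in the transition state to about 55°. On the edge where C6 of compound P faces C2, the closest contact at the saddle point is F4···H2 at 1.94 Å. The second axis is read in the same order, neighbouring groups first and then the passage. Around C17-C11 of compound Q, C18 bears an ether oxygen, C12 bears a hydrogen, C9 bears a fluorine and C15 bears a hydrogen. In the flat form of compound Q C18 lines up with C15, and C12 with C9. At the start the twist about C17-C11 of compound Q is about 60°, at the saddle point 10°, at the end about 65°. Where C18 of compound Q passes C15, the nearest approach is O14···H15 at 2.12 Å. Where C12 of compound Q passes C9, the nearest approach is H12···F10 at 1.99 Å. At the saddle point C17-C11 of compound Q comes to 1.50 Å; it is 1.49 Å at the start and 1.49 Å at the end. The energies are taken next, on one common footing for both profiles. Counting starts at the first minimum, with gas-phase electronic energy. The profiles give a saddle point 6.8 kcal/mol above the start for compound P and a climb of 12.5 kcal/mol to the saddle point for compound Q. One starting conformer of each molecule was followed. The end of compound P lies at 0.0 kcal/mol against the start, which counts as level. The potential was built to copy ωB97M-V in def2-TZVPD. Counted from the start, the final form of compound Q is 1.6 kcal/mol higher, which leaves 10.9 kcal/mol for the reverse step of compound Q. One saddle point was found per molecule, and more may exist. Setting the two barriers side by side gives the comparison the question asks for. From compound P to compound Q the barrier goes up by 5.7 kcal/mol. Away from the axis, the drawings carry a fused lactone and an acid group in compound P, and a cyano-bearing ring and a thiadiazole in compound Q. These are different molecules, so a gap in barrier need not come from the axis alone.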